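Which groups sit on the reacting atoms? Start with the drawing: `C/[C:7](C1OCCO1)=[S+:2]\[O-:6].FC(F)(F)[C:5]#[CH:4]>>C[C@@:7]1(C2OCCO2)[S:2][O:6][C:5](C(F)(F)F)=[CH:4]1`. C7 carries a methyl group and a dioxolane ring and is doubly bonded to S2. S2 bears the positive formal charge, and O6, bonded to it, bears the negative one. On the other partner, C5 carries the trifluoromethyl group and C4 a hydrogen, with a triple bond between them.

What has to change? C7-C4 and O6-C5 are the new bonds, C7-S2 drops to a single bond, and C4-C5 stands as a double bond in the product. The step drawn here, read from left to right, is a 1,3-dipolar cycloaddition of a sulfine (a thiocarbonyl oxide) to an alkyne. At the saddle point the reacting atoms C7, S2, O6, C5 and C4 form a ring of five atoms.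

The drawing says which bonds change, but it holds no energy. A sceptic asks next where the saddle point comes from. It was optimised at B3LYP-D3(BJ)/def2-SVP, along with the minima on both sides, and M06-2X/def2-TZVP and PBE0-D3(BJ)/def2-TZVP are single points on those geometries. Two things have to be known, then. How much does the barrier depend on the level named with it? And what is the barrier at each level?

What follows is electronic energy at B3LYP-D3(BJ)/def2-SVP in the gas phase wherever nothing else is named, with each barrier counted from the separated molecules. What does the first single point do to the barrier? Set against B3LYP-D3(BJ)/def2-SVP, M06-2X/def2-TZVP//B3LYP-D3(BJ)/def2-SVP raises the barrier, counted from the separated molecules, by 10.4 kcal/mol, both in electronic energy in the gas phase. And the second? Set against B3LYP-D3(BJ)/def2-SVP, PBE0-D3(BJ)/def2-TZVP//B3LYP-D3(BJ)/def2-SVP raises the barrier, counted from the separated molecules, by 7.4 kcal/mol, both in electronic energy in the gas phase.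

With the shifts in hand, what are the barriers themselves? The barrier in electronic energy above the separated molecules in the gas phase, always with the saddle point and the minima on both sides as optimised at B3LYP-D3(BJ)/def2-SVP, comes to 10.7 kcal/mol at B3LYP-D3(BJ)/def2-SVP, 21.1 kcal/mol at M06-2X/def2-TZVP and 18.1 kcal/mol at PBE0-D3(BJ)/def2-TZVP.

One question is left: what lies between the two sides of the step, taken as separate, relaxed molecules? The calculation finds a -68.2 kcal/mol reaction energy in electronic energy between the separate, relaxed molecules of the two sides at B3LYP-D3(BJ)/def2-SVP in the gas phase. Beside it stands a -56.5 kcal/mol reaction energy in electronic energy between the separate, relaxed molecules of the two sides at M06-2X/def2-TZVP//B3LYP-D3(BJ)/def2-SVP in the gas phase. Beside that stands a -57.8 kcal/mol reaction energy in electronic energy between the separate, relaxed molecules of the two sides at PBE0-D3(BJ)/def2-TZVP//B3LYP-D3(BJ)/def2-SVP in the gas phase.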